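Look at what sits on the reacting atoms in `C[C:9]1(C)[CH:8]=[CH:5][CH:1]=[C:6](c2cc(F)cc(F)c2)[S:2]1>>C[C:9](C)=[CH:8]/[CH:5]=[CH:1]\[C:6](c1cc(F)cc(F)c1)=[S:2]`. C9 carries two methyl groups and is bonded to S2. S2 is bonded to C6, and C6 carries a difluorophenyl ring. Each of C8, C5 and C1 carries one hydrogen, and the sulfur ring has six atoms.

Which bonds change as drawn? S2-C9 breaks. C9-C8 rises to a double bond, C5-C1 rises to a double bond and S2-C6 rises to a double bond, while C8-C5 drops to a single bond and C1-C6 drops to a single bond.

As drawn, from left to right, this step is a six-electron ring opening of a 2H-thiopyran, in which the bond from sulfur to the saturated ring carbon breaks, to an open-chain thiocarbonyl compound with a cis middle double bond.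

What would you expect from the structures alone? The forecaster reasoned that the carbon-sulfur pi bond gained would be weak beside the sigma bond lost. The methyl groups and the aryl group were expected to stabilise the open form, yet the forecaster expected the opening to cost energy. The forecaster pictured a soft carbon-sulfur bond stretching at the transition state. The methyl groups should weaken that bond and lower the barrier. The aryl and methyl groups were expected to stabilise the transition state as well.

So how high is the climb? What follows is electronic energy at ωB97M-V/def2-TZVP on geometries from B3LYP-D3(BJ)/def2-SVP in the gas phase wherever nothing else is named, with each barrier counted from the reactant at its lowest located minimum. The climb comes out as a 32.9 kcal/mol barrier in electronic energy above the reactant at its lowest located minimum at ωB97M-V/def2-TZVP//B3LYP-D3(BJ)/def2-SVP in the gas phase. The blind forecast of 26.0 kcal/mol for the barrier in electronic energy above the reactant at its lowest located minimum at ωB97M-V/def2-TZVP//B3LYP-D3(BJ)/def2-SVP in the gas phase was 6.9 kcal/mol too low.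

Now walk through the kinds of energy, one at a time. Add the zero-point term and you reach a 31.5 kcal/mol barrier in electronic energy with zero-point energy above the reactant at its lowest located minimum at ωB97M-V/def2-TZVP//B3LYP-D3(BJ)/def2-SVP in the gas phase. Enthalpy comes next, with a 31.6 kcal/mol barrier in enthalpy above the reactant at its lowest located minimum at ωB97M-V/def2-TZVP//B3LYP-D3(BJ)/def2-SVP in the gas phase.

What is the free energy of activation? It is the gap between the saddle point and the reactant that enters a rate constant. The calculation places it as a 31.1 kcal/mol barrier in free energy (harmonic, 1 atm) above the reactant at its lowest located minimum at ωB97M-V/def2-TZVP//B3LYP-D3(BJ)/def2-SVP in the gas phase. Treat the low modes after Grimme and you have a 31.2 kcal/mol barrier in free energy (low modes after Grimme, 1 atm) above the reactant at its lowest located minimum at ωB97M-V/def2-TZVP//B3LYP-D3(BJ)/def2-SVP in the gas phase.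

And the standard state? Change it in the harmonic treatment and you read a 31.1 kcal/mol barrier in free energy (harmonic, 1 M) above the reactant at its lowest located minimum at ωB97M-V/def2-TZVP//B3LYP-D3(BJ)/def2-SVP in the gas phase. Change it in the Grimme treatment and you read a 31.2 kcal/mol barrier in free energy (low modes after Grimme, 1 M) above the reactant at its lowest located minimum at ωB97M-V/def2-TZVP//B3LYP-D3(BJ)/def2-SVP in the gas phase.

Where does the count start? Every barrier above shares one zero, the reactant at its lowest located minimum. A second zero belongs to the path itself, and from there you get a 31.5 kcal/mol barrier in electronic energy above the minimum at the reactant end of the path at ωB97M-V/def2-TZVP//B3LYP-D3(BJ)/def2-SVP in the gas phase.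

Where does the step lead?

The step shows a 22.6 kcal/mol reaction energy in electronic energy between the minima at the two ends of the path at ωB97M-V/def2-TZVP//B3LYP-D3(BJ)/def2-SVP in the gas phase.

The calculation also holds a 16.7 kcal/mol reaction energy in electronic energy between the minima at the two ends of the path at B3LYP-D3(BJ)/def2-SVP in the gas phase.

The two molecules show a 20.6 kcal/mol reaction energy in electronic energy between the separate, relaxed molecules of the two sides at ωB97M-V/def2-TZVP//B3LYP-D3(BJ)/def2-SVP in the gas phase.

As to where the step ends, the blind forecast of 8.0 kcal/mol for the reaction energy in electronic energy between the separate, relaxed molecules of the two sides at ωB97M-V/def2-TZVP//B3LYP-D3(BJ)/def2-SVP in the gas phase was 12.6 kcal/mol too low.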